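How high is the barrier of this step, `C/[CH:7]=[CH:6]/[CH:1]=[CH2:8].Fc1c(F)c(F)c(C[CH:5]=[O:4])c(F)c1F>>C[C@@H:7]1[CH:6]=[CH:1][CH2:8][C@@H:5](Cc2c(F)c(F)c(F)c(F)c2F)[O:4]1`, and how much does that number depend on the level of theory?

Start with the bonds, reading them off the two sides of the arrow. Two bonds have to form: C8-C5, which joins the end carbon of the diene chain to the carbonyl carbon, and C7-O4, which joins the carbon carrying the methyl group to the carbonyl oxygen. The carbon-oxygen double bond C5-O4 drops to a single bond. Along the chain, C8-C1 and C6-C7 each drop to a single bond, and C1-C6 rises to a double bond. In the product, O4, C5, C8, C1, C6 and C7 make up a ring of six atoms, with the methyl group on C7 and the pentafluorobenzyl group on C5. The step drawn here, read from left to right, is a hetero-Diels-Alder reaction of a diene with a heterodienophile.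

The saddle point and the minima on both sides were optimised at B3LYP-D3(BJ)/def2-SVP. At the saddle point the reacting atoms form a ring of six atoms, and the shape is exo. Every other level here is a single point on those geometries. That leaves three questions. What height does the saddle point have at the level of the optimisation? What does each other level give for it? And how far does each of them stand from the first number?

For the numbers, what follows is electronic energy at B3LYP-D3(BJ)/def2-SVP in the gas phase, with each barrier counted from the separated molecules, wherever nothing else is named. The optimised structures give the step a barrier of 17.6 kcal/mol in electronic energy above the separated molecules at B3LYP-D3(BJ)/def2-SVP in the gas phase. Take the other basis set, and the calculation has a barrier of 21.4 kcal/mol in electronic energy above the separated molecules at B3LYP-D3(BJ)/def2-TZVP//B3LYP-D3(BJ)/def2-SVP in the gas phase. A second functional on that basis set brings a barrier of 23.6 kcal/mol in electronic energy above the separated molecules at M06-2X/def2-TZVP//B3LYP-D3(BJ)/def2-SVP in the gas phase. A third functional, back on the first basis set, yields a barrier of 16.2 kcal/mol in electronic energy above the separated molecules at PBE0-D3(BJ)/def2-SVP//B3LYP-D3(BJ)/def2-SVP in the gas phase.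

Now the two ends of the path, in the same sequence. The starting point is a reaction energy that comes to -28.3 kcal/mol in electronic energy between the separate, relaxed molecules of the two sides at B3LYP-D3(BJ)/def2-SVP in the gas phase. The other basis set brings a reaction energy that comes to -21.3 kcal/mol in electronic energy between the separate, relaxed molecules of the two sides at B3LYP-D3(BJ)/def2-TZVP//B3LYP-D3(BJ)/def2-SVP in the gas phase. With the second functional the step has a reaction energy that comes to -29.4 kcal/mol in electronic energy between the separate, relaxed molecules of the two sides at M06-2X/def2-TZVP//B3LYP-D3(BJ)/def2-SVP in the gas phase. The third functional yields a reaction energy that comes to -36.5 kcal/mol in electronic energy between the separate, relaxed molecules of the two sides at PBE0-D3(BJ)/def2-SVP//B3LYP-D3(BJ)/def2-SVP in the gas phase.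

Back to the barrier, where your question began, with each level set against the level of the optimisation. Begin with the other basis set. With B3LYP-D3(BJ)/def2-SVP as the reference, B3LYP-D3(BJ)/def2-TZVP//B3LYP-D3(BJ)/def2-SVP gives a barrier, counted from the separated molecules, that is 3.8 kcal/mol higher, in electronic energy in the gas phase. Next is the second functional. With B3LYP-D3(BJ)/def2-SVP as the reference, M06-2X/def2-TZVP//B3LYP-D3(BJ)/def2-SVP gives a barrier, counted from the separated molecules, that is 6.0 kcal/mol higher, in electronic energy in the gas phase. The third functional comes at the end. With B3LYP-D3(BJ)/def2-SVP as the reference, PBE0-D3(BJ)/def2-SVP//B3LYP-D3(BJ)/def2-SVP gives a barrier, counted from the separated molecules, that is 1.4 kcal/mol lower, in electronic energy in the gas phase.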